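Let us read the structures as drawn, starting with the open chain `C[C:4](/[CH:5]=[CH:8]\N)=[C:2](/C)N`. You find four carbons in a row: C2, C4, C5, C8. What sits on them? C2 carries a methyl group and an amino group. C4 carries a methyl group. C5 carries a hydrogen alone. C8, the other end of the chain, carries a hydrogen and an amino group. So both ends of the chain bear nitrogen, and the two methyl groups stand on neighbouring carbons.

Now look at the product, `C[C:4]1=[CH:5][C@@H:8](N)[C@@:2]1(C)N`. What has happened? The two ends have met: C2-C8 forms, and that is the one new bond of the step. Inside the chain the double bonds change places. C2-C4 drops to a single bond. C4-C5 rises to a double bond. C5-C8 drops to a single bond. At the saddle point the reacting atoms form a ring of four atoms, the same four carbons you have just walked along. C2 and C8 each become stereocentres in the product, each still holding its amino group.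

Where do the geometries come from? The saddle point and the minima on both sides of it were optimised at B3LYP-D3(BJ)/def2-SVP in the gas phase. Every other level you will meet today is a single point on those geometries.

Two questions are open. How high is the climb from the open chain to the saddle point? And how much does that number move when you change the level and keep the geometries?

Before any energy, the convention: unless something else is named, an energy here is an electronic energy at B3LYP-D3(BJ)/def2-SVP in the gas phase, and a barrier is counted from the minimum at the reactant end of the path.

Take the shifts one level after another, by name. You begin by taking away the dispersion term and keeping everything else: in electronic energy in the gas phase, the change from B3LYP-D3(BJ)/def2-SVP to B3LYP/def2-SVP//B3LYP-D3(BJ)/def2-SVP moves the barrier, counted from the minimum at the reactant end of the path, by 0.6 kcal/mol, which counts as about the same. Next you go to another level, with another basis set as well: in electronic energy in the gas phase, the change from B3LYP-D3(BJ)/def2-SVP to M06-2X/def2-TZVP//B3LYP-D3(BJ)/def2-SVP raises the barrier, counted from the minimum at the reactant end of the path, by 3.0 kcal/mol. And the third? Here the calculation says that in electronic energy in the gas phase, the change from B3LYP-D3(BJ)/def2-SVP to ωB97M-V/def2-TZVP//B3LYP-D3(BJ)/def2-SVP raises the barrier, counted from the minimum at the reactant end of the path, by 1.6 kcal/mol.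

Those are the shifts. What about the closure itself, taken across the two minima of the path? At the geometry's own level the calculation gives a reaction energy in electronic energy between the minima at the two ends of the path at B3LYP-D3(BJ)/def2-SVP in the gas phase that comes to 16.5 kcal/mol. Going to the last of the named levels, it gives a reaction energy in electronic energy between the minima at the two ends of the path at ωB97M-V/def2-TZVP//B3LYP-D3(BJ)/def2-SVP in the gas phase that comes to 11.7 kcal/mol.

Now you are ready for the barriers themselves, in the same order of levels, and the calculation finds that on the geometries optimised at B3LYP-D3(BJ)/def2-SVP, the saddle point's and those of the minima on both sides, the barrier in electronic energy above the minimum at the reactant end of the path in the gas phase comes to 46.1 kcal/mol at B3LYP-D3(BJ)/def2-SVP, 46.7 kcal/mol at B3LYP/def2-SVP, 49.1 kcal/mol at M06-2X/def2-TZVP and 47.7 kcal/mol at ωB97M-V/def2-TZVP.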